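`C[C:6]#[N+:9][CH2-:4].C/[N:5]=[CH:2]/CC(F)(F)F`

Two bonds have to be made on this board, C6-C2 and C4-N5, in the step `C[C:6]#[N+:9][CH2-:4].C/[N:5]=[CH:2]/CC(F)(F)F>>C[C:6]1=[N:9][CH2:4][N:5](C)[C@@H:2]1CC(F)(F)F`. No bond is drawn as breaking outright, C6-N9 drops from a triple to a double bond, and C2-N5 drops to a single bond. In the left-hand molecule C4 carries the formal negative charge and N9 the formal positive charge, while C6 holds a methyl group. In the right-hand molecule N5 holds a methyl group and C2 holds the methylene that leads to the trifluoromethyl group. The drawn product has a five-membered ring. The step drawn here, read from left to right, is a 1,3-dipolar cycloaddition of a nitrile ylide to an imine.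

So we have one saddle point on the board, and we ask how high it stands. How many numbers can we honestly call its barrier? What becomes of the number when we change the kind of energy, and what becomes of it when we keep the structures and change the method?

We need a convention to start from: barriers are counted from the separated molecules; unless something else is named they are given in electronic energy, in the gas phase, at ωB97M-V/def2-TZVP//B3LYP-D3(BJ)/def2-SVP. The calculation gives a barrier of 5.2 kcal/mol in electronic energy above the separated molecules at ωB97M-V/def2-TZVP//B3LYP-D3(BJ)/def2-SVP in the gas phase. Now we walk along the kinds of energy, one at a time. With zero-point energy we write a barrier of 6.5 kcal/mol in electronic energy with zero-point energy above the separated molecules at ωB97M-V/def2-TZVP//B3LYP-D3(BJ)/def2-SVP in the gas phase. The enthalpy of activation is the difference in heat content between the saddle point and the separated molecules at constant pressure. For enthalpy we write a barrier of 6.0 kcal/mol in enthalpy above the separated molecules at ωB97M-V/def2-TZVP//B3LYP-D3(BJ)/def2-SVP in the gas phase. Next comes free energy, with a barrier of 18.4 kcal/mol in free energy (harmonic, 1 atm) above the separated molecules at ωB97M-V/def2-TZVP//B3LYP-D3(BJ)/def2-SVP in the gas phase. Treating the low modes after Grimme brings us to a barrier of 19.4 kcal/mol in free energy (low modes after Grimme, 1 atm) above the separated molecules at ωB97M-V/def2-TZVP//B3LYP-D3(BJ)/def2-SVP in the gas phase. Then we change the standard state. For the harmonic treatment we now have a barrier of 16.6 kcal/mol in free energy (harmonic, 1 M) above the separated molecules at ωB97M-V/def2-TZVP//B3LYP-D3(BJ)/def2-SVP in the gas phase. The Grimme treatment carries a barrier of 17.5 kcal/mol in free energy (low modes after Grimme, 1 M) above the separated molecules at ωB97M-V/def2-TZVP//B3LYP-D3(BJ)/def2-SVP in the gas phase.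

Now we leave the kind of energy alone, hold the structures still and swap the method. Keeping the structures of the saddle point and of the minima on both sides as B3LYP-D3(BJ)/def2-SVP gave them, the barrier in electronic energy above the separated molecules in the gas phase is 2.8 kcal/mol at B3LYP-D3(BJ)/def2-SVP, 4.6 kcal/mol at B3LYP-D3(BJ)/def2-TZVP, 4.2 kcal/mol at M06-2X/6-311+G(d,p), 2.8 kcal/mol at M06-2X/6-31G(d) and 5.2 kcal/mol at ωB97M-V/def2-TZVP. We can read each change against the method that made the geometries. In electronic energy in the gas phase, the change from B3LYP-D3(BJ)/def2-SVP to B3LYP-D3(BJ)/def2-TZVP//B3LYP-D3(BJ)/def2-SVP raises the barrier, counted from the separated molecules, by 1.8 kcal/mol. Next, in electronic energy in the gas phase, the change from B3LYP-D3(BJ)/def2-SVP to M06-2X/6-311+G(d,p)//B3LYP-D3(BJ)/def2-SVP raises the barrier, counted from the separated molecules, by 1.4 kcal/mol. Then, in electronic energy in the gas phase, the change from B3LYP-D3(BJ)/def2-SVP to M06-2X/6-31G(d)//B3LYP-D3(BJ)/def2-SVP moves the barrier, counted from the separated molecules, by 0.0 kcal/mol, which counts as about the same.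

Where does the step lead? The step has a -55.7 kcal/mol reaction energy in electronic energy between the minima at the two ends of the path at B3LYP-D3(BJ)/def2-SVP in the gas phase. The path shows a -62.9 kcal/mol reaction energy in electronic energy between the minima at the two ends of the path at ωB97M-V/def2-TZVP//B3LYP-D3(BJ)/def2-SVP in the gas phase.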